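Look at the drawing first: `C/[N+:7]([CH2-:3])=[CH:8]/c1ccccc1.C[C:4]#[CH:5]>>C[N:7]1[CH2:3][C:4](C)=[CH:5][C@H:8]1c1ccccc1`. On the ylide side, C8 carries the phenyl group and one hydrogen, while C3 is a bare methylene end with the formal negative charge. N7 sits between them, bears a methyl group and has the formal positive charge. On the alkyne, C4 carries a methyl group and C5 carries one hydrogen. Two bonds form, C8-C5 and C3-C4, and they close a five-membered ring containing N7. C8-N7 drops to a single bond, and the triple bond C5-C4 ends up as the double bond of the ring. The step drawn here, read from left to right, is a 1,3-dipolar cycloaddition of an azomethine ylide to an alkyne.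

At the saddle point the reacting atoms form a ring of five atoms. The saddle point and the minima on both sides were optimised at B3LYP-D3(BJ)/def2-SVP, and every other level here is a single point on those geometries. Anyone planning around a barrier wants to ask two things. How high is the barrier for this step at each level? What reaction energy does each level give?

Unless something else is named, an energy here is an electronic energy at B3LYP-D3(BJ)/def2-SVP in the gas phase and a barrier is counted from the separated molecules. The starting figure for this step is a barrier that comes to 2.2 kcal/mol above the separated molecules, in electronic energy at B3LYP-D3(BJ)/def2-SVP in the gas phase. Next comes a barrier that comes to 10.0 kcal/mol above the separated molecules, in electronic energy at B3LYP/def2-SVP//B3LYP-D3(BJ)/def2-SVP in the gas phase. Another single point gives a barrier that comes to 0.8 kcal/mol above the separated molecules, in electronic energy at B3LYP-D3(BJ)/6-31G(d)//B3LYP-D3(BJ)/def2-SVP in the gas phase, along with a barrier that comes to 6.2 kcal/mol above the complex of the two partners, in electronic energy at B3LYP-D3(BJ)/6-31G(d)//B3LYP-D3(BJ)/def2-SVP in the gas phase. One caution: in a basis of this size each partner borrows the other's basis functions once the two are close, which lowers the complex and the transition state by a few kcal/mol against the separated molecules (basis-set superposition). A further single point gives a barrier that comes to 4.8 kcal/mol above the separated molecules, in electronic energy at B3LYP-D3(BJ)/def2-TZVP//B3LYP-D3(BJ)/def2-SVP in the gas phase. The final entry for the barrier is a barrier that comes to 3.8 kcal/mol above the separated molecules, in electronic energy at ωB97M-V/def2-TZVP//B3LYP-D3(BJ)/def2-SVP in the gas phase.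

Now for the two ends of the step, the ylide and the alkyne on one side and the ring on the other. The calculation finds a reaction energy of -80.2 kcal/mol between the separate, relaxed molecules of the two sides, in electronic energy at B3LYP-D3(BJ)/def2-SVP in the gas phase. The first single point gives a reaction energy of -73.5 kcal/mol between the separate, relaxed molecules of the two sides, in electronic energy at B3LYP/def2-SVP//B3LYP-D3(BJ)/def2-SVP in the gas phase. After it stands a reaction energy of -83.5 kcal/mol between the separate, relaxed molecules of the two sides, in electronic energy at B3LYP-D3(BJ)/6-31G(d)//B3LYP-D3(BJ)/def2-SVP in the gas phase. Then comes a reaction energy of -72.7 kcal/mol between the separate, relaxed molecules of the two sides, in electronic energy at B3LYP-D3(BJ)/def2-TZVP//B3LYP-D3(BJ)/def2-SVP in the gas phase. The final entry is a reaction energy of -84.4 kcal/mol between the separate, relaxed molecules of the two sides, in electronic energy at ωB97M-V/def2-TZVP//B3LYP-D3(BJ)/def2-SVP in the gas phase.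

Back to the barrier, this time set against the level of the geometry. As for the dispersion term, at B3LYP-D3(BJ)/def2-SVP, in electronic energy, the D3(BJ) dispersion term lowers the barrier, counted from the separated molecules, by 7.8 kcal/mol. With the basis set swapped, set against B3LYP-D3(BJ)/def2-SVP, B3LYP-D3(BJ)/6-31G(d)//B3LYP-D3(BJ)/def2-SVP lowers the barrier, counted from the separated molecules, by 1.4 kcal/mol; both barriers are in electronic energy in the gas phase. Swapping the basis set once more, set against B3LYP-D3(BJ)/def2-SVP, B3LYP-D3(BJ)/def2-TZVP//B3LYP-D3(BJ)/def2-SVP raises the barrier, counted from the separated molecules, by 2.6 kcal/mol; both barriers are in electronic energy in the gas phase. And for the final level on those geometries, set against B3LYP-D3(BJ)/def2-SVP, ωB97M-V/def2-TZVP//B3LYP-D3(BJ)/def2-SVP raises the barrier, counted from the separated molecules, by 1.6 kcal/mol; both barriers are in electronic energy in the gas phase.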